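The bonds to be made and broken in this case are read from the reaction as drawn: `FC(F)(F)[C:3]([CH:4]=[CH2:5])=[O:1].CCO[CH:7]=[CH2:8]>>CCO[C@H:7]1[CH2:5][CH:4]=[C:3](C(F)(F)F)[O:1][CH2:8]1`. As drawn, from left to right, this step is a hetero-Diels-Alder reaction of a heterodiene with an alkene. Two bonds form, C5-C7 and O1-C8, and no pair of atoms bonded on the left is parted on the right. The second bond of three drawn double bonds is what goes: C3-O1 drops to a single bond, C5-C4 drops to a single bond, and C7-C8 drops to a single bond. Between them, C4-C3 rises to a double bond.

On the left stand two molecules. The heterodiene is trifluoromethyl vinyl ketone, a chain of four atoms running O1, C3, C4, C5, with the trifluoromethyl group on C3 and a methylene end at C5. The alkene is ethyl vinyl ether, with the ethoxy group on C7 and a methylene end at C8.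

On the right stands one molecule, a six-membered ring that holds O1 as its only heteroatom. The pairing as drawn joins the methylene end of the heterodiene to the ethoxy-bearing carbon of the alkene, and the oxygen of the heterodiene to the methylene end of the alkene. C7 becomes a stereocentre, drawn with a single configuration, and the trifluoromethyl group now stands on a ring carbon of the new double bond.

In this class two molecules become one; both reaction energies are differences between the separate, relaxed molecules of the two sides, product side less reactant side; the level is B3LYP-D3(BJ)/def2-SVP in the gas phase, for geometries and harmonic frequencies too. The correction of this step is +4.9 kcal/mol: its reaction energy is -30.3 kcal/mol in electronic energy and -25.4 kcal/mol with zero-point energy. Zero-point energy is what vibrations hold even at absolute zero; one molecule made from two has more vibrations than the two had together. Leaving the class aside and counting all 22,029 computed steps in which two molecules become one, none larger than 28 non-hydrogen atoms, the median correction is +4.5 kcal/mol, four in five from +3.4 kcal/mol to +5.6 kcal/mol; for a similar step of a class not counted here: add 4.5 kcal/mol to its electronic reaction energy; margin 1.1 kcal/mol. That count is mostly of cycloadditions, though, and a whole class of any kind can lie outside its margin. Within the class, over 174 counted steps, the correction has its median at +5.3 kcal/mol; +4.9 kcal/mol to +6.0 kcal/mol holds four of five; this step lies at the lower end of that range. The finer rule puts the reaction energy with zero-point energy of a further step of the class at its electronic reaction energy plus 5.3 kcal/mol, margin 0.7 kcal/mol (how far that range reaches from its median); a margin here is on the correction alone, not on the reaction energy's own accuracy. Here the rule by the count of molecules yields -25.8 kcal/mol and the calculation -25.4 kcal/mol: a gap of 0.4 kcal/mol, inside that rule's margin of 1.1 kcal/mol. With the class known, -30.3 kcal/mol plus 5.3 kcal/mol comes to -25.0 kcal/mol, which leaves 0.4 kcal/mol to the computed -25.4 kcal/mol, inside the class's margin of 0.7 kcal/mol; of the two rules neither lands nearer.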